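`C=[CH:3][N:4](C)O.N[CH:9]=[CH2:5]`

How high is the barrier of the step in which C3-C9 and N4-C5 form while N4-C3 breaks, and what does its transition state look like?

The forecaster saw the two structures, the bonds that change, the level and the medium, and it saw no number of the calculation. Partner A is `C=[CH:3][N:4](C)O`, which bears C3 and N4, and partner B is `[CH2:5]=[CH:9]N`, which bears C5 and C9. Both partners bring a vinyl unit. In partner A, N4 carries a methyl group and a hydroxyl group, and C3 keeps its double bond to the terminal methylene. In partner B, C9 carries the amino group and is doubly bonded to C5. In the product C9 holds the amino group, C3 and C5, and C5 is joined to N4, while C9-C5 drops to a single bond. C3, N4, C5 and C9 are the four atoms of the ring at the transition state.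

The forecaster reasoned that a four-center exchange of this kind would be thermally forbidden and would therefore be costly. It expected the substituents to help only a little. The forecaster thought that the amino group on C9 would make C5 the electron-rich end of partner B. It reasoned that C5 would attack N4, and that the oxygen on N4 would let this nitrogen act as an electrophile. The forecaster judged that the leaving end at C3 would have to carry poorly stabilised carbanion character. The forecaster guessed a figure for the barrier above the complex from these considerations. It expected N4-C5 to be more advanced than C3-C9 at the transition state, and it guessed a length for each. The forecaster reasoned that the geometry would stand midway between complex and product, and it expected a central transition state.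

What follows is electronic energy at M06-2X/def2-TZVP on geometries from B3LYP-D3(BJ)/def2-SVP in the gas phase wherever nothing else is named, with each barrier counted from the complex of the two partners. The calculation locates a saddle point with a single imaginary frequency of 498i cm-1, and the path runs in one stage. The cost of reaching that saddle point divides between the partners and their contact: the 16.8 kcal/mol of electronic energy to distort partner A, the 25.7 kcal/mol of electronic energy to distort partner B and the electronic interaction energy of 13.6 kcal/mol between them add up to the barrier of 56.1 kcal/mol in electronic energy above the separated molecules at B3LYP-D3(BJ)/def2-SVP in the gas phase. The electronic distortion energy of partner B at B3LYP-D3(BJ)/def2-SVP in the gas phase, 25.7 kcal/mol, is larger than that of partner A, 16.8 kcal/mol. Counted from the complex, the climb comes to a barrier in electronic energy above the complex of the two partners at M06-2X/def2-TZVP//B3LYP-D3(BJ)/def2-SVP in the gas phase that comes to 61.7 kcal/mol. The blind forecast of 45.0 kcal/mol for the barrier in electronic energy above the complex of the two partners at M06-2X/def2-TZVP//B3LYP-D3(BJ)/def2-SVP in the gas phase came out 16.7 kcal/mol too low. The step as a whole comes with a reaction energy in electronic energy between the minima at the two ends of the path at M06-2X/def2-TZVP//B3LYP-D3(BJ)/def2-SVP in the gas phase that comes to -10.7 kcal/mol.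

The next question is where the reacting atoms stand at the saddle point. For the new carbon-carbon bond the optimised structure has a C3-C9 distance of 2.21 Å at the transition state. The forecast of 2.15 Å for C3-C9 came out 0.06 Å too short, which counts as a hit. On the nitrogen side the same structure has an N4-C5 distance of 1.71 Å. The forecast of 1.95 Å for N4-C5 came out 0.24 Å too long. The bond that breaks starts from an N4-C3 distance of 1.38 Å at the reactant end of the path and stands at an N4-C3 distance of 1.49 Å at the transition state. The two new bonds end with a C3-C9 distance of 1.51 Å at the product end of the path and an N4-C5 distance of 1.45 Å.

By bond order is meant the Wiberg bond order in the IAO basis, by charge the IAO charge, at B3LYP-D3(BJ)/def2-SVP. Between the partners, partner A has given up 0.11 e of charge at the transition state, and partner B has taken up 0.11 e of charge at the transition state. For the methylene carbon of partner B the path goes from a charge of -0.40 e on C5 at the reactant end of the path to a charge of -0.13 e on C5 at the transition state. For the carbon that bears the amino group it goes from a charge of -0.01 e on C9 at the reactant end of the path to a charge of -0.24 e on C9 at the transition state. By these charges, the forecast that C5 would attack an electrophilic N4 does not hold: the net flow of electrons is from partner A to partner B.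

The two bonds present from the start stand with N4-C3 with a bond order of 0.93 and C9-C5 with a bond order of 1.20. The bond order of N4-C5 at the transition state, 0.64, is larger than that of C3-C9, 0.31. In terms of progress, C3-C9 has made 31% of its change in bond order at the transition state, N4-C5 has made 63% of its change in bond order and N4-C3 has made 19% of its change in bond order. Along the path N4-C3 lags behind N4-C5, and along the path C3-C9 changes before N4-C3. On average the three forming and breaking bonds stand at 38% of their change in bond order at the transition state. The blind forecast that the transition state would be central does not hold: this is an early transition state.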